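The reaction as drawn puts a methyl ester group on the diazo carbon and a methyl and an ethyl group on the thiocarbonyl carbon: `COC(=O)[CH:5]=[N+:9]=[N-:4].CC[C:6](C)=[S:3]>>CC[C@:6]1(C)[N:4]=[N:9][C@H:5](C(=O)OC)[S:3]1`.

As drawn, from left to right, this step is a 1,3-dipolar cycloaddition of a diazo compound to a thiocarbonyl group.

C5 bears, besides that ester group, one hydrogen, and it is doubly bonded to N9, which has the formal positive charge; N4, at the end of the chain, has the formal negative charge. C6, the carbon with the methyl and ethyl groups, is doubly bonded to S3. Two bonds form: C5-S3 links the diazo carbon to the sulfur, and N4-C6 links the end nitrogen to the thiocarbonyl carbon. In the same step C5-N9 drops to a single bond, and S3-C6 drops to a single bond. The product `CC[C@:6]1(C)[N:4]=[N:9][C@H:5](C(=O)OC)[S:3]1` is a five-membered ring of C5, S3, C6, N4 and N9, with no formal charge on any atom. C5 and C6 are both drawn as stereocentres.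

As its zero a barrier has the separated molecules; one level serves throughout, B3LYP-D3(BJ)/def2-SVP, and the energies are electronic; every structure stays as optimised in the gas phase; a solvent model changes the energy alone. For this step a barrier of 7.1 kcal/mol in a conductor-like polarizable continuum model of acetonitrile stands beside one of 6.4 kcal/mol in the SMD (solvation model based on density) continuum model of acetonitrile: the change of model shifts the barrier by -0.7 kcal/mol. With 48 steps of this class counted, the same change of model shifts the barrier by -0.6 kcal/mol in the median, and by -0.9 kcal/mol to -0.1 kcal/mol in eight of ten; this step, itself counted, lies within that span. With a further step of the class in view, the estimate of the barrier in the SMD model of acetonitrile is the value in the conductor-like model of acetonitrile less 0.6 kcal/mol, the margin being 0.5 kcal/mol, the span's greatest distance from the median; the margin takes up the spread of the shift: how near a continuum model comes to a real solvent is another matter; with 0.5 kcal/mol of margin on 0.6 kcal/mol, eight cases of ten share the sign of the shift, while its size runs from -0.9 kcal/mol to -0.1 kcal/mol. This step's barrier by the rule is 7.1 kcal/mol less 0.6 kcal/mol, which is 6.5 kcal/mol; computed in the SMD model of acetonitrile, the barrier is 6.4 kcal/mol, a distance of 0.1 kcal/mol, inside the margin; with nothing taken off the gap would be 0.7 kcal/mol.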